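`CO[C:3]1=[CH:5][C@@H:6]2[O:2][C:4](=O)[C@H:1]1[C:7](C)=[C:10]2C>>CO[c:3]1[cH:5][cH:6][c:10](C)[c:7](C)[cH:1]1.O=[C:4]=[O:2]`

`C[C:7]1=[C:10](C)[C@@H:6]2[CH:5]=[C:3](C(F)(F)F)[C@H:1]1[C:4](=O)[O:2]2>>O=[C:4]=[O:2].C[c:7]1[cH:1][c:3](C(F)(F)F)[cH:5][cH:6][c:10]1C`

The two reactions shown share their class: either one, taken from left to right as drawn, is a retro-Diels-Alder loss of carbon dioxide from the bicyclic adduct of a 2-pyrone and an alkyne.

Both reactions carry the same bicyclic frame on the left-hand side: a six-membered carbon ring running C1, C3, C5, C6, C10, C7, spanned between the bridgehead atoms C1 and C6 by a two-atom bridge of the carbonyl carbon C4 and the ring oxygen O2, with a methyl group on each of C7 and C10. On the right-hand side each reaction has two molecules: a substituted benzene and carbon dioxide, the latter made of C4, O2 and the carbonyl oxygen. The bonds C1-C4 and C6-O2 are gone, and no bond between two previously unbonded atoms appears. O2-C4 rises to a double bond. C1-C3, C1-C7, C5-C6 and C6-C10 gain double-bond character, and C3-C5 and C7-C10, drawn double on the left-hand side, become bonds of the benzene ring built from the six carbons. The one group that is changed stands on C3: the methoxy member carries a methoxy group there, the trifluoromethyl member a trifluoromethyl group. On the left-hand side C3 is an alkene carbon, bonded directly to C1, an end of the broken C1-C4, and separated by C5 from C6, an end of the broken C6-O2. On the right-hand side the group stands on C3, a ring carbon between C1 and C5, and carbon dioxide carries none of it.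

Two reaction energies within 1.0 kcal/mol of each other are too close to call; otherwise the more negative one is named as the lower; what is compared throughout is the electronic reaction energy in the gas phase; both reaction energies are defined alike: the difference between the separate, relaxed molecules of the two sides, with the left-hand side subtracted; the four numbers rest on the structures optimised at B3LYP-D3(BJ)/def2-SVP. At B3LYP-D3(BJ)/def2-SVP the methoxy member shows a reaction energy of -41.9 kcal/mol, the trifluoromethyl member one of -45.0 kcal/mol: a difference of 3.1 kcal/mol, and the trifluoromethyl member lies lower. The methoxy member has a reaction energy of -38.3 kcal/mol at ωB97M-V/def2-TZVP, the trifluoromethyl member one of -42.1 kcal/mol; the two differ by 3.8 kcal/mol, with the trifluoromethyl member the lower. On paper, the trifluoromethyl member's reaction forwards and the methoxy member's backwards add up to an exchange, whose energy is the trifluoromethyl member's reaction energy less the methoxy member's. The methoxy member's reaction energy shifts by +3.6 kcal/mol between B3LYP-D3(BJ)/def2-SVP and ωB97M-V/def2-TZVP; the trifluoromethyl member's shifts by +2.9 kcal/mol: the difference goes from -3.1 kcal/mol to -3.8 kcal/mol, a change of 0.7 kcal/mol. From 245 reactions of this class 326 pairs were formed and counted: the median sizes are 3.7 kcal/mol for the shift of a reaction energy and 0.3 kcal/mol for the change of a difference; in eight pairs out of ten the change stays at 0.6 kcal/mol or less; for the 247 pairs that can be ranked at B3LYP-D3(BJ)/def2-SVP, the ranking at ωB97M-V/def2-TZVP is the same in 227, reversed in none and too close to call in 20; this pair was itself counted. For one more pair from the class, the difference at B3LYP-D3(BJ)/def2-SVP is kept as the estimate at ωB97M-V/def2-TZVP, with 0.6 kcal/mol either way covering eight cases out of ten; of the 247 ranked pairs the ranking survives in 227; one reaction energy alone shifts by 3.7 kcal/mol in the median, at least double the 0.3 kcal/mol of a difference; what is measured is the change of level, not the error of either level. In this pair the difference changes by 0.7 kcal/mol, outside the rule's 0.6 kcal/mol; the ranking is the same both times: the trifluoromethyl member lies lower at B3LYP-D3(BJ)/def2-SVP and at ωB97M-V/def2-TZVP.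

How often such an estimate holds was counted on some computed cases of the class; for further cases it may hold less often.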